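The forecaster could see the structures and the bonds that change, and it could see no number of the calculation. The drawn step is `c1(C)c(-c2ccc(cc2)C(F)(F)F)[nH]c2[n:6]cccc2c1=O.[CH2:2]([Br:9])C=C>>C(F)(F)(F)c1ccc(cc1)-c1[nH]c2c(ccc[n+:6]2[CH2:2]C=C)c(c1C)=O.[Br-:9]`.

What do the structures hold? The substrate is `c1(c2c([n:6]ccc2)[nH]c(-c2ccc(cc2)C(F)(F)F)c1C)=O`, and its ring nitrogen N6 bears no hydrogen. The allyl bromide is `C([CH2:2][Br:9])=C`, with C2 bonded to Br9 and to the vinyl group. In the product `c12[n+:6]([CH2:2]C=C)cccc1c(=O)c(c([nH]2)-c1ccc(C(F)(F)F)cc1)C`, N6 bears the allyl group and a positive formal charge, and beside it stands bromide, `[Br-:9]`. N6-C2 forms and C2-Br9 breaks.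

The step is a substitution of halide by the ring nitrogen of a pyridine-type heteroarene.

How high should the barrier be? The forecaster reasoned that two neutral molecules would become a cation and a bromide anion. It thought that this charge separation would make the transition state costly. The vinyl unit beside C2 should ease the substitution. Bromide should be a good leaving group. The neighbouring ring nitrogen-hydrogen group should make N6 a stronger nucleophile. The ring carbonyl and the trifluoromethyl-substituted aryl group should withdraw some density from N6. The forecaster concluded that attraction between the two molecules would offset part of the intrinsic cost.

What should the transition state look like? The forecaster pictured a charge-separated structure with C2-Br9 well stretched and N6-C2 fairly short.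

Now the energy.

Both energies and geometries stem from a neural network potential, OrbMol v2.

Values are gas-phase electronic energy, counted from the isolated molecules, except where stated.

In the calculation this step has a 30.6 kcal/mol barrier. The blind forecast of 14.0 kcal/mol for the barrier was 16.6 kcal/mol too low. One starting conformer stands behind the barrier.

How far have the two bonds changed at the transition state? Charges and Wiberg bond orders are those of GFN2-xTB. The saddle point carries a bond order of 0.39 for N6-C2 at the transition state and a bond order of 0.44 for C2-Br9.

What of the new bond's length? The product has N6-C2 of length 1.48 Å at the product end, and the optimised saddle point has N6-C2 of length 1.92 Å in the transition state. The forecast of 2.05 Å for N6-C2 turned out 0.13 Å too long.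

One bond remains. The reactant has C2-Br9 of length 1.95 Å at the reactant end, and the saddle point has a C2-Br9 length of 2.56 Å in the transition structure. The forecast of 2.50 Å for C2-Br9 proved 0.06 Å too short. The potential stands in for ωB97M-V in def2-TZVPD.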